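`O=[C:2]1[CH2:6][C@:3](c2ccccc2)(c2ccccc2F)[O:7]1>>O=[C:2]=[O:7].Fc1ccccc1[C:3](c1ccccc1)=[CH2:6]`

`CCC[C@:3]1(c2ccccc2)[CH2:6][C:2](=O)[O:7]1>>CCC[C:3](c1ccccc1)=[CH2:6].O=[C:2]=[O:7]`

The pair shown is made of two reactions of a single class: each time, from left to right as drawn, a loss of carbon dioxide from a beta-lactone ([2+2] cycloreversion to an alkene).

Common to the 2-fluorophenyl member and the propyl member: one four-membered lactone ring on the left-hand side, two separate molecules on the right-hand side. Going round the ring as drawn: carbonyl carbon C2, methylene carbon C6, fully substituted carbon C3, ring oxygen O7, and back to C2. On the right-hand side, C2 and O7 belong to carbon dioxide, and C3 and C6 belong to the alkene, with C6 as its methylene end. C6-C2 is lost, C3-O7 is lost, and the ring is gone with them. C6-C3 rises to a double bond, and O7-C2 rises to a double bond. Both of these atom pairs are joined on the left-hand side as well, so no new connection between atoms appears.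

The one changed group is the second substituent on C3, next to the phenyl ring that both members carry. In the 2-fluorophenyl member it is a 2-fluorophenyl ring; in the propyl member it is a straight propyl chain. Either way it is bonded directly to C3, an atom whose bonds change. On the left-hand side, that makes it a substituent on a ring carbon joined to O7 and C6; on the right-hand side, a substituent on the alkene carbon double-bonded to C6. The fluorine sits three bonds away from C3.

The four numbers rest on the structures optimised in the gas phase; a reaction energy is, for both members, the difference between the separate, relaxed molecules of the two sides, left-hand side subtracted from right-hand side; what is compared throughout is the electronic reaction energy at B3LYP-D3(BJ)/def2-SVP; which member has the lower, that is the more negative, reaction energy is said only for differences above 1.0 kcal/mol.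

In the gas phase the 2-fluorophenyl member shows a reaction energy of -9.8 kcal/mol, the propyl member one of -7.6 kcal/mol, so that the 2-fluorophenyl member lies 2.2 kcal/mol lower.

The 2-fluorophenyl member has a reaction energy of -8.8 kcal/mol in a conductor-like polarizable continuum model of acetonitrile, the propyl member one of -5.1 kcal/mol; the 2-fluorophenyl member's reaction energy is the lower of the two, by 3.7 kcal/mol.

The difference, the propyl member's reaction energy less the 2-fluorophenyl member's, is what a formal exchange would cost or give: the propyl member's reaction forwards together with the 2-fluorophenyl member's backwards.

Putting the conductor-like model of acetonitrile in place of the gas phase shifts the 2-fluorophenyl member's reaction energy by +1.0 kcal/mol and the propyl member's by +2.5 kcal/mol; with its sign, the difference is +2.2 kcal/mol before and +3.7 kcal/mol after the change, 1.5 kcal/mol apart.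

From 106 reactions of this class 196 pairs were formed and counted: signs aside, the median is 2.7 kcal/mol for a reaction energy's shift and 0.6 kcal/mol for a difference's change, and 1.0 kcal/mol bounds the change in eight pairs out of ten; ranking is possible in the gas phase for 140 pairs: in the conductor-like model of acetonitrile the ranking comes out the same in 120, opposite in none, too close to call in 20; the pairs counted for the class include this pair.

For a pair of the class that was not counted, no correction is applied: the difference in the gas phase is taken over in the conductor-like model of acetonitrile, and eight times out of ten that misses by 1.0 kcal/mol or less; the ranking is kept in 120 of 140 ranked pairs; a difference changes by 0.6 kcal/mol in the median, a reaction energy on its own shifts by 2.7 kcal/mol: at least twice as much; what is measured is the change of medium, not the error of the continuum model.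

This pair: a change of 1.5 kcal/mol in the difference, outside the 1.0 kcal/mol that covers eight pairs in ten; the 2-fluorophenyl member stays the lower member, in the gas phase and in the conductor-like model of acetonitrile.

How often such an estimate holds was counted on some computed cases of the class; for further cases it may hold less often.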